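Exam question: how does `O=c1o[cH:3][cH:9][cH:4][cH:6]1.C[C:7]([N+](=O)[O-])=[CH2:8]>>C[C@@:7]1([N+](=O)[O-])[C@H:6]2C(=O)O[C@H:3]([CH:9]=[CH:4]2)[CH2:8]1` run from the two partners to the product, where on the path does its transition state lie, and in what order do the two new bonds change?

Answer: C6-C7 and C3-C8 are the two bonds that have to be made, and no bond has to be broken completely. C7-C8 drops to a single bond. C4-C9 rises to a double bond, and C6-C4 and C9-C3 drop to single bonds.

As drawn, from left to right, this step is a Diels-Alder reaction of a 2-pyrone with an alkene.

The cyclic reactant `O=c1o[cH:3][cH:9][cH:4][cH:6]1` is a six-membered ring with one ring oxygen. In that ring C3 is bonded to the ring oxygen, C6 is bonded to the carbonyl carbon, C9 is bonded to C3 and to C4, and C4 is bonded to C6. The alkene `C[C:7]([N+](=O)[O-])=[CH2:8]` carries a methyl group and a nitro group on C7, and C8 is its methylene end. In the product `C[C@@:7]1([N+](=O)[O-])[C@H:6]2C(=O)O[C@H:3]([CH:9]=[CH:4]2)[CH2:8]1` C6 is bonded to C7 and C3 to C8, so a new ring closes through C3, C9, C4, C6, C7 and C8, and the ester group bridges C6 and C3. The methyl group and the nitro group stay on C7, and C8 becomes a methylene bridge between C7 and C3.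

Now the path. For the energies, barriers are counted from the complex of the two partners; unless something else is named they are given in electronic energy, in the gas phase, at B3LYP-D3(BJ)/def2-SVP. For the bonds, the charges are IAO charges and the bond orders are of Wiberg's kind, in the IAO basis.

The pairs of atoms to watch are C6 with C7 and C3 with C8. 3% into the stretch of the path in which the bonds change, the electronic energy at B3LYP-D3(BJ)/def2-SVP in the gas phase stands at 8.7 kcal/mol above the complex of the two partners; C6-C7 is 2.82 Å long (bond order 0.04), C3-C8 is 2.51 Å long (0.08).

Where does the transition state lie? The transition state comes at 41% of the stretch of the path in which the bonds change.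

How high does it stand? The calculation gives a barrier in electronic energy above the complex of the two partners at B3LYP-D3(BJ)/def2-SVP in the gas phase that comes to 21.4 kcal/mol. The same climb comes out as a barrier in electronic energy above the complex of the two partners at ωB97M-V/def2-TZVP//B3LYP-D3(BJ)/def2-SVP in the gas phase that comes to 24.5 kcal/mol.

How far along is the transition state by bond order? The two forming bonds have made 38% of their change in bond order at the transition state, on average: by that measure (under 40% early, over 60% late) it is early; where it lies on the way, in per cent of the stretch, is another measure.

Do the two new bonds change together or one after the other? Along the path C3-C8 changes before C6-C7.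

Which of the two has come further at the transition state? At the transition state, C3-C8 is further along than C6-C7.

Where on the path is each of them half changed? C3-C8 is half changed at 41% of the stretch of the path in which the bonds change, and C6-C7 is half changed at 61% of that stretch.

The path runs in one stage.

The bonds to look at next are C6-C7 and C3-C8. 98% into the stretch of the path in which the bonds change, the electronic energy at B3LYP-D3(BJ)/def2-SVP in the gas phase stands at 10.2 kcal/mol below the complex of the two partners; C6-C7 is 1.71 Å long (bond order 0.85), C3-C8 is 1.55 Å long (0.97).

The point at 98% of that stretch is not the path's end: its energy stands 7.0 kcal/mol above the minimum at the product end of the path. The calculation finds a reaction energy in electronic energy between the minima at the two ends of the path at B3LYP-D3(BJ)/def2-SVP in the gas phase that comes to -17.2 kcal/mol. This step's reaction energy is better taken from ωB97M-V/def2-TZVP, which on the same geometries gives -24.8 kcal/mol.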